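Two molecules stand on the reactant side of `[C-:9]#[O+:1].C#C[C:2](=C)[OH:7]>>C#C[C:2](=C)[C:9](=[O:1])[OH:7]`. As to their names, partner A is `[C-:9]#[O+:1]`, which bears O1 and C9, and partner B is `C#C[C:2](=C)[OH:7]`, which bears C2 and O7. Partner A is a carbon joined to an oxygen by a triple bond, with formal charges on both atoms. Partner B is an enol whose hydroxyl carbon also bears an ethynyl group and a terminal methylene group. C9-C2 forms, C9-O7 forms and C2-O7 breaks, which leaves a carboxylic acid group on that carbon.

In the calculation, at the reactant end of the path the two partners lie side by side in one complex.

The IAO charges on the labelled atoms, at B3LYP-D3(BJ)/def2-SVP, in e, each at the reactant end of the path, at the transition state and at the product end: O1 -0.19, -0.22, -0.45; C9 0.20, 0.42, 0.52; C2 0.21, 0.14, -0.06; O7 -0.46, -0.53, -0.45.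

C9 is the carbon of partner A, drawn with a formal negative charge beside its oxygen, and among the labelled atoms C9 has become more positive by 0.22 e on the way to the transition state, more than any other.

For the two atoms of that molecule as one unit, partner A as a whole bears a net charge of +0.21 e at the transition state: it has given up that much negative charge to the other partner.

The Wiberg bond orders (IAO basis, at B3LYP-D3(BJ)/def2-SVP) of the bonds that change, again at the reactant end of the path, the transition state and the product end: C9-C2 0.00, 0.85, 0.96; C9-O7 0.00, 0.45, 1.10; C2-O7 1.07, 0.51, 0.01; C9-O1 2.50, 2.17, 1.77.

C9-C2 joins the incoming carbon to the enol carbon, C9-O7 joins it to the hydroxyl oxygen, and at the transition state C9-C2, which forms, has gone through 88% of its change in bond order, the most among the bonds that form or break, and C9-O7, which forms, through 41%, the least.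

Over the bonds that form or break (C9-C2, C9-O7 and C2-O7), and not over those that only change their order, the synchronicity at the transition state comes to 0.77; at 1 all of them would have gone through the same share of their change in bond order.

Reactant end of the path, transition state, product end: in that order, the sum of the Wiberg orders of the changing bonds that end at one atom: C9 (C9-C2, C9-O7 and C9-O1): 2.50, 3.47, 3.83, the transition state's neither the lowest nor the highest of the three by as much as 0.10.

The insertion of the carbon of partner A between the enol carbon and the hydroxyl oxygen has a barrier in electronic energy above the separated molecules at ωB97M-V/def2-TZVP//B3LYP-D3(BJ)/def2-SVP in the gas phase that comes to 72.7 kcal/mol.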